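A: Start with the drawing, `C[C:2]1([CH:3]=[C:8]=[NH:9])C[NH:5]1`. C2 is a ring carbon of a three-membered ring that also holds a methylene group and N5, which carries a hydrogen. C2 bears a methyl group and the side chain, in which C3 is joined to C8 and C8 to the terminal N9.

B: And the product?

A: `[H]/[N:9]=[C:8]1/[CH:3]=[C:2](C)C[NH:5]1`. A five-membered ring, with N5 now attached to C8, the methyl group still on C2 and N9 standing outside the ring. N5-C8 forms, N5-C2 breaks, C8-C3 drops to a single bond and C2-C3 rises to a double bond. No atom leaves the molecule.

B: What would one make of that from the structures alone?

A: The forecaster reasoned that the central carbon of the side chain would be electrophilic and that the lone pair on the ring nitrogen would be kept close to it by the short tether. It therefore expected the nitrogen to add to that carbon, and it expected the old ring bond to lengthen only afterwards. The forecaster pictured one transition state, with the path expected to run in two stages.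

B: And the position of the saddle point?

A: The forecaster thought that opening the small ring and the new conjugation in the product should release energy. It expected a transition state on the reactant side for that reason. For the height, the forecaster argued that deforming the side chain should cost something and that closeness and electrophilicity would offset it.

B: Then let us walk the path. Conventions, please.

A: For everything that comes now, the level is B3LYP-D3(BJ)/def2-SVP in the gas phase and the energies are given in electronic energy, unless something else is named; a barrier is counted from the minimum at the reactant end of the path. Also, bond orders are Wiberg bond orders in the IAO basis and charges are IAO charges.

B: Take a point on the way up and look at the two bonds to N5.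

A: 24% into the stretch of the path in which the bonds change, the electronic energy at B3LYP-D3(BJ)/def2-SVP in the gas phase stands at 36.5 kcal/mol above the minimum at the reactant end of the path; N5-C8 is 2.34 Å long (bond order 0.16), N5-C2 is 1.95 Å long (0.69).

B: Where does the top come?

A: In the calculation, the transition state comes at 34% of the stretch of the path in which the bonds change. Concerning its position, the blind forecast that the transition state would be early holds: judged by how far the bond changes have come, the transition state is early.

B: How high is it?

A: The climb comes out as a barrier of 39.7 kcal/mol in electronic energy above the minimum at the reactant end of the path at B3LYP-D3(BJ)/def2-SVP in the gas phase. On the same geometries, the second treatment has a barrier of 46.1 kcal/mol in electronic energy above the minimum at the reactant end of the path at ωB97M-V/def2-TZVP//B3LYP-D3(BJ)/def2-SVP in the gas phase.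

B: Against the estimate?

A: The blind forecast of 22.0 kcal/mol for the barrier in electronic energy above the minimum at the reactant end of the path at B3LYP-D3(BJ)/def2-SVP in the gas phase came out 17.7 kcal/mol too low.

B: Now the sequence of the two bonds at nitrogen. Where does each reach its midpoint?

A: Along the path, N5-C2 reaches half of its change at 35% of the stretch of the path in which the bonds change, and N5-C8 reaches half of its change at 50% of that stretch. As for which goes ahead of the other, the blind forecast that N5-C8 would change before N5-C2 along the path has the numbers leaning against it: they put N5-C2 ahead, though not by enough on every measure for a firm call.

B: And the number of phases?

A: On that question, the forecast that the path would run in two stages does not hold: along the path the bonds change in one stage.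

B: Finish at the product end. What do the ring and the energy look like there?

A: 99% into the stretch of the path in which the bonds change, the electronic energy at B3LYP-D3(BJ)/def2-SVP in the gas phase stands at 26.6 kcal/mol below the minimum at the reactant end of the path; N5-C8 is 1.46 Å long (bond order 1.01), N5-C2 is 2.34 Å long (0.02).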